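Look at the groups on the reacting atoms before anything else. On one side you have `[CH2-:1][N+:4]#[C:5]C`: C5 carries a methyl group, and N4 joins it to the methylene end C1. On the other side you have `[CH2:6]=[C:8](C)C=O`: C8 carries a methyl group and a formyl group, and C6 is a bare methylene end. Now swap the formyl group for a cyclopropyl group and you have `[CH2:6]=[C:8](C)C1CC1`. Where does that change sit? On C8, an atom that gains a bond. Here is the formyl member as drawn: `C[C:5]#[N+:4][CH2-:1].C[C:8](C=O)=[CH2:6]>>C[C:5]1=[N:4][CH2:1][CH2:6][C@:8]1(C)C=O`. You can read off that C5-C8 forms and C1-C6 forms, and a ring closes.

What would you expect from the structures alone? The forecaster reasoned that a nucleophilic dipole should react faster with a double bond drained of electron density. It reasoned that the cyclopropyl group should act as a weak donor and make the double bond a poorer acceptor. It thought the formyl group a strong acceptor that would lower the empty orbital of the alkene. The forecaster concluded that the formyl member should have the lower barrier. It judged the gap to be what swapping a weak donor for a conjugated carbonyl acceptor would typically bring.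

Unless something else is named, barriers are counted from the separated molecules and given in electronic energy, in the gas phase, at ωB97M-V/def2-TZVP//B3LYP-D3(BJ)/def2-SVP. As for the order of the two members in the calculation, the blind forecast that the formyl member would have the lower barrier holds: the barrier in electronic energy above the separated molecules at ωB97M-V/def2-TZVP//B3LYP-D3(BJ)/def2-SVP in the gas phase for the cyclopropyl member, 8.3 kcal/mol, is higher than that for the formyl member, -0.3 kcal/mol. The blind forecast of 7.0 kcal/mol for the gap by which the formyl member would lie below the other, both barriers taken in electronic energy above the separated molecules at ωB97M-V/def2-TZVP//B3LYP-D3(BJ)/def2-SVP in the gas phase, came out 1.6 kcal/mol too small, which counts as a hit. Going from the formyl member to the cyclopropyl member in the calculation, the barrier in electronic energy above the separated molecules at ωB97M-V/def2-TZVP//B3LYP-D3(BJ)/def2-SVP in the gas phase of the cyclopropyl member lies 8.6 kcal/mol above that of the formyl member. For comparison, the barrier in electronic energy above the separated molecules at B3LYP-D3(BJ)/def2-SVP in the gas phase for the cyclopropyl member, 5.3 kcal/mol, is higher than that for the formyl member, -4.1 kcal/mol.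

Now you turn to the two transition states. The charges are IAO charges and the bond orders are of Wiberg's kind, in the IAO basis, at B3LYP-D3(BJ)/def2-SVP. The transition state is early in both members.

The group stands on C8. The next bond to ask about is C5-C8. How far has it come? The share of its change in bond order that C5-C8 has made at the transition state of the cyclopropyl member, 23%, is larger than that at the transition state of the formyl member, 11%. And what do you find on its two atoms? At C8, the charge on C8 at the transition state of the cyclopropyl member, 0.02 e, is more positive than that at the transition state of the formyl member, -0.04 e; at C5, the charge on C5 at the transition state of the formyl member, 0.11 e, is more positive than that at the transition state of the cyclopropyl member, 0.05 e.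

Then the other new bond, C1-C6, at the far end of the double bond. The share of its change in bond order that C1-C6 has made at the transition state of the formyl member, 26%, and that at the transition state of the cyclopropyl member, 24%, are about the same. Its atoms carry charges as well: the charge on C1 at the transition state of the cyclopropyl member, -0.24 e, is more positive than that at the transition state of the formyl member, -0.27 e, and the charge on C6 at the transition state of the formyl member, -0.28 e, is more positive than that at the transition state of the cyclopropyl member, -0.34 e. How do the two bonds stand within one member? At the transition state of the cyclopropyl member, C1-C6 and C5-C8 are about equally far along.

Where does the step end? The reaction energy in electronic energy between the separate, relaxed molecules of the two sides at ωB97M-V/def2-TZVP//B3LYP-D3(BJ)/def2-SVP in the gas phase for the formyl member, -73.8 kcal/mol, is higher than that for the cyclopropyl member, -76.4 kcal/mol.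

Does the barrier go along with the progress of C5-C8 here?

In this pair the lower barrier in electronic energy above the separated molecules at ωB97M-V/def2-TZVP//B3LYP-D3(BJ)/def2-SVP in the gas phase goes with the smaller share of its change in bond order that C5-C8 has made at the transition state.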